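In `[CH:1]#[N+:7][CH2-:3]`, C1 bears one hydrogen, C3 bears two, and N7 stands between them. N7 has a formal positive charge and C3 a formal negative charge. In `COC(=O)[C:9]#[C:4]C(F)(F)F`, C9 bears the methyl ester group, C4 bears the trifluoromethyl group, and a triple bond joins C9 to C4.

The whole step as drawn is `[CH:1]#[N+:7][CH2-:3].COC(=O)[C:9]#[C:4]C(F)(F)F>>COC(=O)[C:9]1=[C:4](C(F)(F)F)[CH:1]=[N:7][CH2:3]1`.

As drawn, from left to right, this step is a 1,3-dipolar cycloaddition of a nitrile ylide to an alkyne.

What stands on the right-hand side? It is one molecule, `COC(=O)[C:9]1=[C:4](C(F)(F)F)[CH:1]=[N:7][CH2:3]1`, a ring of five atoms: C1, C4, C9, C3 and N7. The ester group and the trifluoromethyl group stand on neighbouring ring carbons.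

Which bonds are new? C1-C4 forms and C3-C9 forms, two new carbon-carbon bonds. C1 is joined to the carbon that bears the trifluoromethyl group, and C3 to the carbon that bears the ester group.

Which bonds are gone? None of the drawn bonds breaks. C1-N7, a triple bond in the ylide, is a double bond in the ring. C4-C9, a triple bond in the alkyne, is also a double bond in the ring.

What has become of the charged atoms? The methylene carbon C3 now lies between N7 and C9, and the formal charges on N7 and C3 are gone.

Both levels are run on one set of geometries, from B3LYP-D3(BJ)/def2-SVP; the energies are electronic, in the gas phase; by reaction energy is meant the difference between the separate, relaxed molecules of the two sides.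

From M06-2X/def2-TZVP to ωB97M-V/def2-TZVP this step's reaction energy goes from -100.5 kcal/mol to -104.4 kcal/mol; that is a shift of -3.9 kcal/mol.

In this class, with 296 steps counted, the median shift is -4.8 kcal/mol and eight of ten fall between -5.7 kcal/mol and -4.2 kcal/mol; this step, one of those counted, lies over that span.

On a further step of the class, take 4.8 kcal/mol off the value at M06-2X/def2-TZVP, and the result estimates its reaction energy at ωB97M-V/def2-TZVP, with a margin of 0.9 kcal/mol, as far as that span reaches from the median; that margin is on the change of level alone.

On this step: -100.5 kcal/mol less 4.8 kcal/mol gives -105.3 kcal/mol; the value computed at ωB97M-V/def2-TZVP is -104.4 kcal/mol; 0.9 kcal/mol apart, inside the margin; since the margin is the span's longer side, a step beyond the end nearer the median can still lie inside it.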